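`CC(C)[C:8]([C:7](C)=[CH2:2])=[N+:5]=[N-:4]`

The bond I have to make is C2-N4, and the whole change sits in `CC(C)[C:8]([C:7](C)=[CH2:2])=[N+:5]=[N-:4]>>CC(C)[C:8]1=[C:7](C)[CH2:2][N:4]=[N:5]1`. As drawn, no bond breaks. C2-C7 drops to a single bond. C7-C8 rises to a double bond. C8-N5 drops to a single bond. C2 is the methylene end, and N4 is the terminal nitrogen of the diazo group. The methyl group stays on C7 and the isopropyl group stays on C8. The ring in the product has five atoms: C2, C7, C8, N5 and N4. The step drawn here, read from left to right, is a 1,5-electrocyclisation of a vinyldiazo compound to a 3H-pyrazole.

Now my questions. How high is the saddle point of this step? Is that one number, or does it shift with the kind of energy I quote? And where does the step end, relative to where it began? I take them in that order, and I need a convention before any number. Unless something else is named, an energy here is an electronic energy at ωB97M-V/def2-TZVP on geometries from B3LYP-D3(BJ)/def2-SVP in the gas phase and a barrier is counted from the reactant at its lowest located minimum. My reference number is a 25.5 kcal/mol barrier in electronic energy above the reactant at its lowest located minimum at ωB97M-V/def2-TZVP//B3LYP-D3(BJ)/def2-SVP in the gas phase. I hold on to it and walk through the other kinds one at a time.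

Zero-point energy is the vibrational energy that a molecule keeps in its lowest vibrational state. Putting it in brings me to a 24.3 kcal/mol barrier in electronic energy with zero-point energy above the reactant at its lowest located minimum at ωB97M-V/def2-TZVP//B3LYP-D3(BJ)/def2-SVP in the gas phase. I move on to enthalpy. Here I write down a 23.9 kcal/mol barrier in enthalpy above the reactant at its lowest located minimum at ωB97M-V/def2-TZVP//B3LYP-D3(BJ)/def2-SVP in the gas phase. Free energy is next, and I start with harmonic vibrations and the pressure standard state. The value is a 24.5 kcal/mol barrier in free energy (harmonic, 1 atm) above the reactant at its lowest located minimum at ωB97M-V/def2-TZVP//B3LYP-D3(BJ)/def2-SVP in the gas phase. Now I swap the treatment of the low modes and keep the standard state. The step has a 24.6 kcal/mol barrier in free energy (low modes after Grimme, 1 atm) above the reactant at its lowest located minimum at ωB97M-V/def2-TZVP//B3LYP-D3(BJ)/def2-SVP in the gas phase. Then I switch to the concentration standard state. The harmonic route has a 24.5 kcal/mol barrier in free energy (harmonic, 1 M) above the reactant at its lowest located minimum at ωB97M-V/def2-TZVP//B3LYP-D3(BJ)/def2-SVP in the gas phase. The route with the treated low modes has a 24.6 kcal/mol barrier in free energy (low modes after Grimme, 1 M) above the reactant at its lowest located minimum at ωB97M-V/def2-TZVP//B3LYP-D3(BJ)/def2-SVP in the gas phase.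

That closes the kinds of energy. One question remains: where does the path land, with the ring closed? The step ends with a -18.2 kcal/mol reaction energy in electronic energy between the minima at the two ends of the path at ωB97M-V/def2-TZVP//B3LYP-D3(BJ)/def2-SVP in the gas phase. I note as well a -11.8 kcal/mol reaction energy in electronic energy between the minima at the two ends of the path at B3LYP-D3(BJ)/def2-SVP in the gas phase.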